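The structures alone are the starting point: `NC(=O)[CH:5](N)[CH2:1][CH:9]=O>>NC(=O)[C:5](N)([CH:9]=O)[CH3:1]`. The forecaster pictured two groups trading places across the carbon-carbon bond that joins C1 and C5. On the left, C5 carries an amino group, an amide group, H5 and C1, and C1 is a methylene carbon that bears the formyl carbon C9. On the right, C5 carries the formyl group beside its two nitrogen-containing groups, and C1 has become a methyl carbon. Two bonds break, C5-H5 and C1-C9, and two form, C1-H5 and C5-C9.

The forecaster reasoned that both groups would have to bridge at once in a four-center arrangement of C1, C5, C9 and H5. Each group should hold on to both carbons through a three-center bond. The forecaster judged that the amide and amine groups on C5 would give scant help to such a neutral arrangement. It reasoned that the amino group might support some positive character at C5 as H5 departed. The forecaster thought that the unsaturated formyl carbon should migrate reasonably well. The forecaster concluded that these effects would only trim a barrier intrinsic to the bridged arrangement. The forecaster argued that similar bonding on both sides should place the transition state midway along the path. C1-C9 was expected to be stretched at that point. C1-H5 was expected to be partly formed and somewhat longer than an ordinary bond of its kind.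

The carbon-carbon bond that the formyl group leaves is the place to begin, and the calculation has C1-C9 at 1.51 Å at the reactant end of the path and C1-C9 at 1.51 Å at the transition state. The forecast of 2.10 Å for C1-C9 is 0.59 Å longer than the calculated value. For the arriving hydrogen, the computed path has C1-H5 at 1.10 Å at the product end of the path and C1-H5 at 1.35 Å at the transition state. The forecast of 1.45 Å for C1-H5 is 0.10 Å longer than the calculated value and counts as a hit. The other two bonds belong to the same ring of four reacting atoms. The hydrogen's old bond appears as C5-H5 at 1.10 Å at the reactant end of the path and C5-H5 at 1.25 Å at the transition state. The formyl carbon's new bond appears as C5-C9 at 1.68 Å and C5-C9 at 1.53 Å at the product end of the path.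

How far has each bond come at the saddle point? Lengths alone leave that question open, and a second measure is needed. Charges are IAO charges and bond orders are Wiberg bond orders in the IAO basis, at B3LYP-D3(BJ)/def2-SVP. The bond order of C5-C9 at the transition state, 0.69, is larger than that of C1-H5, 0.38, and the bond order of C1-C9 at the transition state, 0.92, is larger than that of C5-H5, 0.49. Expressed as progress, C5-C9 has made 72% of its change in bond order at the transition state, C5-H5 has made 47% of its change in bond order, and C1-H5 has made 39% of its change in bond order. C1-C9 has made 8% of its change in bond order. On average the four forming and breaking bonds stand at 41% of their change in bond order. The blind forecast that the transition state would be central holds: the saddle point is central. The step carries a synchronicity of 0.71 at the transition state, and along the path the bonds change in one stage. The migrating hydrogen has a charge of 0.15 e on H5 at the reactant end of the path and a charge of 0.25 e on H5 at the transition state. The migrating formyl carbon has a charge of 0.27 e on C9 at the reactant end of the path and a charge of 0.18 e on C9 at the transition state.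

How high is the climb, and how do the two ends of the step compare in energy? What follows is electronic energy at ωB97M-V/def2-TZVP on geometries from B3LYP-D3(BJ)/def2-SVP in the gas phase wherever nothing else is named, with each barrier counted from the minimum at the reactant end of the path. Between the two ends the calculation arrives at a reaction energy in electronic energy between the minima at the two ends of the path at ωB97M-V/def2-TZVP//B3LYP-D3(BJ)/def2-SVP in the gas phase that comes to -4.7 kcal/mol. The climb to the saddle point comes out as a barrier in electronic energy above the minimum at the reactant end of the path at ωB97M-V/def2-TZVP//B3LYP-D3(BJ)/def2-SVP in the gas phase that comes to 75.5 kcal/mol. The blind forecast of 82.0 kcal/mol for the barrier in electronic energy above the minimum at the reactant end of the path at ωB97M-V/def2-TZVP//B3LYP-D3(BJ)/def2-SVP in the gas phase lies 6.5 kcal/mol over the calculated value.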